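I start at the bond that turns, the link between a carbonyl carbon and an amide nitrogen. I have two molecules to hold side by side. The first is compound P, `c12n(c(cc2cccc1)-c1cccs1)[CH2:3][C:6](=[O:2])[N:5]([CH3:1])[CH2:4][c:7]1ncccc1`. The second is compound Q, `O[C@@H](COc1ccc(OC)cc1)[CH2:10][N:8]([C:13]([c:9]1[cH:14]cc(Cl)cc1)=[O:11])[CH3:12]`. In each the step is a turn around the carbon-nitrogen bond in a tertiary amide. I note where my figures come from. The energies and geometries are those of a neural network potential named OrbMol v2. Now I read the drawings. In compound P the carbonyl carbon is C6, its oxygen is O2, and the nitrogen is N5. In compound Q the carbonyl carbon is C13, its oxygen is O11, and the nitrogen is N8. Each nitrogen carries a methyl group, C1 in compound P and C12 in compound Q. Each nitrogen also carries a methylene carbon, C4 in compound P and C10 in compound Q. That much is alike. The differences start one bond out. C4 leads to a pyridine ring at C7, the ring carbon next to the ring nitrogen. C10 leads to a carbon bearing a hydroxyl group, then along a chain to a methoxyphenyl ether. On the carbonyl side, C6 holds a methylene carbon, C3, which is bonded to the nitrogen of an indole carrying a thiophene ring. C13 holds C9, a carbon of a chlorophenyl ring, with that ring directly on the carbonyl.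

I take compound P first. Gas-phase electronic energy is meant, measured from the first minimum. I write down a barrier of 19.5 kcal/mol for compound P. A single starting conformer stands behind each barrier. I follow the groups on N5. C4 and C1 of compound P trade places: C4 is on the side of O2 at the start, C1 at the end. Then I put my eye on the amide link itself. C6-N5 of compound P goes from 1.36 Å at the start to 1.42 Å at the transition state and to 1.36 Å at the end. I look along the chains on each side of the amide. C4-C7 of compound P turns as well on the way. A turn about C6-C3 of compound P comes with the motion. I compare the two ends. The end minus the start of compound P is 0.3 kcal/mol, too little to call one the lower.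

I move to the molecule with the ring on its carbonyl. My second climb reaches a saddle point 14.4 kcal/mol above the start for compound Q. The end of compound Q lies at 0.8 kcal/mol against the start, which counts as level. I track the groups around the nitrogen. The side of O11 of compound Q is held by C12 at the start and by C10 at the end. I read the torsions from the oxygen outward. At the start the torsion O11-C13-N8-C10 of compound Q is about 160°, at the saddle point 65°, at the end about 5°. The torsion O11-C13-N8-C12 of compound Q reads -71° at the saddle, against about -5° at the start and about -165° at the end. At the saddle point both groups on N8 of compound Q lean toward O11, one on each face of the carbonyl plane. Now I turn to the bonds. At the saddle point C13-N8 of compound Q comes to 1.43 Å; it is 1.37 Å at the start and 1.36 Å at the end. C13-O11 of compound Q moves from 1.22 Å through 1.21 Å at the saddle point to 1.22 Å. At the saddle point C13-C9 of compound Q comes to 1.49 Å; it is 1.50 Å at the start and 1.50 Å at the end. I check the shape at the nitrogen. The angle sum at N8 of compound Q is 358° at the start, about 345° in the transition structure and 359° at the end. I watch the chlorophenyl ring last. C13-C9 of compound Q turns as well on the way. The tilt about C13-C9, counted from flat, of compound Q goes from about 55° at the start to about 0° at the transition state and to about 50° at the end.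

I set the two climbs together. From compound Q to compound P the barrier goes up by 5.1 kcal/mol. I go back to the drawings: a methylene carbon on C6, a ring carbon on C13, a pyridine on one chain, a hydroxyl group on the other. These molecules differ in more than the groups beside the axis. I remind myself what the figures rest on. The potential was fitted to ωB97M-V/def2-TZVPD. I add one note about the paths themselves. One transition state was located in each molecule, and others may exist.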